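What could the forecaster see? The structures, and the bonds that change. What could it not see? Any number of the calculation. I begin from the same place, and I read the step as drawn: `c1(COc2ccc([C:8](=[C:5](C)C)[CH2:2])cc2)ccc(OC)cc1.[CH2:7]=[CH:1]C(=O)OC>>c1c(ccc(COc2ccc(cc2)[C:8]([CH2:2][CH2:7][CH:1]C(OC)=O)=[C:5](C)C)c1)OC`

As drawn, the step is an addition of a carbon radical to an alkene bearing an acceptor group.

I read off the atoms one by one. C2 is a methylene carbon bound to C8. C8 also carries the aryl ring and a double bond to C5. C5 bears two methyl groups. In the methyl acrylate, C7 is the bare end of the double bond, and C1 carries the ester group. The new bond is C2-C7. In the product the radical is drawn on C1, and C7-C1 turns into a single bond.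

Now the forecaster's reasoning. The forecaster reasoned that the attacking radical would be spread over C2 and C5. It reasoned that the two methyl groups on C5 would stabilize it further. The forecaster expected the ring on C8 to add little, since that carbon would sit at a node of the singly occupied orbital. The forecaster thought the nucleophilic allyl system and the acceptor alkene would be polarly matched, and it thought this would help somewhat. Addition would sacrifice the allyl delocalization, so the barrier should be noticeably higher than for an unstabilized radical. The forecaster pictured the large substrate binding the acrylate through dispersion contacts. It reasoned that part of this binding would be lost at the saddle point, and it expected that loss to add to the barrier. For C2-C7 the forecaster expected a length typical of radical additions to alkenes. It reasoned that the stabilized radical would make that bond slightly shorter than in very exothermic additions.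

I leave the forecast now and take the pictures one at a time. One convention comes first: the zero is the two partners' complex, with gas-phase electronic energy. A neural network potential named OrbMol v2 supplied energies and structures.

I take the reactants. The acrylate has C7-C1 measuring 1.32 Å at the reactant end. The substrate has C8-C2 of length 1.38 Å at the path's reactant end, with a C8-C5 separation of 1.40 Å at the start of the path.

Then the product side. There I find C2-C7 at 1.55 Å at the product end of the path. Beside it stand C7-C1 measuring 1.48 Å at the product end, C8-C2 measuring 1.51 Å at the path's product end and C8-C5 measuring 1.34 Å at the end of the path.

Now the height of the step. I read a barrier that comes to 10.2 kcal/mol. The blind forecast of 13.0 kcal/mol for the barrier lay 2.8 kcal/mol too high. The balance of the step comes next: the calculation returns a reaction energy that comes to -13.4 kcal/mol from one end of the path to the other. Only one starting conformer and arrangement of the partners was followed.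

Now the transition state. The acrylate part shows a C7-C1 separation of 1.37 Å in the transition state, and the substrate part shows C8-C2 of length 1.43 Å at the saddle point with a C8-C5 length of 1.36 Å in the transition structure. The forming bond is what remains: the optimised structure shows C2-C7 of length 2.15 Å at the saddle point. The guess of 2.26 Å for C2-C7 lay 0.11 Å too long. The potential approximates ωB97M-V in def2-TZVPD.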